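`COc1cccc([C:4]2=[CH:9][CH2:2][S:1](=O)(=O)[C@@H:8]2C)c1`

A methyl group sits on C8 and an aryl ring sits on C4 in the step `COc1cccc([C:4]2=[CH:9][CH2:2][S:1](=O)(=O)[C@@H:8]2C)c1>>COc1cccc(/[C:4]([CH:9]=[CH2:2])=[CH:8]/C)c1.O=[S:1]=O`. The step drawn here, read from left to right, is a cheletropic loss of sulfur dioxide from a 3-sulfolene to a diene.

The aryl ring on C4 is a phenyl ring that bears a methoxy group meta to its point of attachment. The methoxy group is thus removed from the reacting atoms by the ring, and its oxygen is none of the atoms labelled in the step. C4 itself carries no hydrogen. Its neighbour C9 carries one hydrogen and no other group, and C2 is an unsubstituted methylene carbon. C8 carries one hydrogen beside its methyl group and is a stereocentre as drawn. S1 bears two oxygen atoms and is bonded to two carbons, C2 and C8.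

The reactant `COc1cccc([C:4]2=[CH:9][CH2:2][S:1](=O)(=O)[C@@H:8]2C)c1` has a five-membered ring made of S1, C2, C9, C4 and C8, and its one ring double bond joins C4 and C9. The two ends of the sulfonyl bridge are therefore unlike: C2 is a methylene carbon, while C8 is a methine carbon with a methyl group, bonded to the aryl-bearing C4.

Reading across the arrow, C2-S1 breaks and C8-S1 breaks, so the ring opens at both sulfur-carbon links and S1 leaves with its two oxygen atoms as `O=S=O`. In the carbon chain, C2-C9 rises to a double bond, C4-C8 rises to a double bond, and C9-C4 drops to a single bond. The four carbons C2, C9, C4 and C8 stay bonded in that sequence and make up the diene `[CH2:2]=[CH:9]/[C:4](=[CH:8]\C)c1cccc(OC)c1`. There, C2 is a terminal methylene, C4 holds the aryl ring at an inner position of the diene, and C8 is the methyl-bearing end. The stereocentre at C8 is gone in the product, whose C4-C8 double bond is drawn with a defined geometry.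

Energies are electronic, at B3LYP-D3(BJ)/def2-SVP in the gas phase, counted from the minimum at the reactant end of the path; how far a bond has come means the share made of its change in Wiberg bond order between the path's two ends. 23.7 kcal/mol is the barrier, +4.0 kcal/mol the reaction energy. The saddle point has C2-S1 at 2.46 Å (bond order 0.28) and C8-S1 at 2.21 Å (bond order 0.40). The 408 steps of its class, computed alike, have a median of 54% for how far the two breaking bonds have come at the saddle point, and eight of ten lie between 50% and 58%; here it is 56% on the mean: this step lies inside that span. These steps split at their median reaction energy, +1.1 kcal/mol: the half with the lower reaction energies has its saddle points at a median of 54%, the other half at 55%: within a point of each other: in this class the two halves do not part; this step is of the half with the higher reaction energies. Its class beside two others computed alike, in the order of their median reaction energies; each gives that median and the median of how far the bonds have come at the saddle points: a 1,3-dipolar cycloaddition of a nitrile ylide to an alkene, 166 steps: -61.9 kcal/mol, 23%; a [2+2] cycloaddition of two ketenes to a cyclobutane-1,3-dione, 68 steps: -27.8 kcal/mol, 39%; this step's class, 408 steps: +1.1 kcal/mol, 54%. Eight of ten or more of the steps of this step's class keep within 4 points of its median; allow for as much on a next step of the class. On the same geometries the more reliable ωB97M-V/def2-TZVP gives this step a barrier of 37.9 kcal/mol and a reaction energy of +16.0 kcal/mol. At ωB97M-V/def2-TZVP the median reaction energy for this step's class would be about +14 kcal/mol in place of +1.1 kcal/mol. At ωB97M-V/def2-TZVP the median reaction energy for the 1,3-dipolar cycloaddition of a nitrile ylide to an alkene would be about -70 kcal/mol in place of -61.9 kcal/mol.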